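Start from the drawing alone: `C/[CH:4]=[CH:9]/[CH2:5][CH2:6]/[CH:7]=[CH:2]/c1ccccc1F>>C[C@@H:4]([CH:9]=[CH2:5])[C@H:2](c1ccccc1F)[CH:7]=[CH2:6]`. What sits on the two atoms that have to meet? C4 carries a methyl group, and C2 carries a phenyl ring with a fluorine beside its point of attachment. Next to them, C9 and C7 each hold one hydrogen, and C5 and C6 are methylene carbons joined to each other. The six atoms C4, C9, C5, C6, C7 and C2 run in one chain. Which bonds must change? C4-C2 forms and C5-C6 breaks. C9-C5 rises to a double bond and C6-C7 rises to a double bond; C4-C9 drops to a single bond and C7-C2 drops to a single bond.

As drawn, from left to right, this step is a Cope rearrangement.

What would a forecaster make of this, from the structures alone? The forecaster reasoned that the ring on C2 would stabilise radical character at that carbon. It expected C5-C6 to change before C4-C2 along the path. The forecaster reasoned that the conjugation between the ring and C7-C2 would be lost. Both new double bonds would stand isolated, so the step should run uphill and the transition state should be late. It expected a single stage. It reasoned that the barrier would have to pay for breaking C5-C6, for forfeiting that conjugation and for the boat.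

Before any number, the terms. What follows is electronic energy at B3LYP-D3(BJ)/def2-SVP in the gas phase, with each barrier counted from the minimum at the reactant end of the path, wherever nothing else is named. The path computed for this step runs through the boat saddle point. The charges are IAO charges and the bond orders are of Wiberg's kind, in the IAO basis.

How far apart are C4 and C2 at the first point worth inspecting, and how much of C5-C6 is left? 2% into the stretch of the path in which the bonds change, the electronic energy at B3LYP-D3(BJ)/def2-SVP in the gas phase stands at 16.0 kcal/mol above the minimum at the reactant end of the path; C4-C2 is 2.72 Å long (bond order 0.03), C5-C6 is 1.71 Å long (0.89).

Does the path run in one go or in pieces? The blind forecast that the path would run in one stage holds: the path has a single stage.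

Where does the transition state lie? The transition state lies at 51% of the stretch of the path in which the bonds change. The blind forecast that the transition state would be late does not hold: the two forming and breaking bonds have made 54% of their change in bond order at the transition state, on average: by that measure (under 40% early, over 60% late) it is central; where it lies on the way, in per cent of the stretch, is another measure.

Do C5-C6 and C4-C2 move at one pace, or one after the other? The blind forecast that C5-C6 would change before C4-C2 along the path holds: along the path C4-C2 lags behind C5-C6. By what point has each bond made half of its change? C5-C6 has made half of its change by 36% of the stretch of the path in which the bonds change, and C4-C2 has made half of its change by 62% of that stretch.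

How high is the saddle point? The calculation offers a barrier that comes to 46.9 kcal/mol above the minimum at the reactant end of the path, in electronic energy at ωB97M-V/def2-TZVP//B3LYP-D3(BJ)/def2-SVP in the gas phase. The path itself carries a barrier that comes to 38.8 kcal/mol above the minimum at the reactant end of the path, in electronic energy at B3LYP-D3(BJ)/def2-SVP in the gas phase. The blind forecast of 40.0 kcal/mol for the barrier in electronic energy above the minimum at the reactant end of the path at B3LYP-D3(BJ)/def2-SVP in the gas phase turned out 1.2 kcal/mol too high, which counts as a hit.

At the far end of the stretch, what remains of C5-C6, and how long is C4-C2? 100% into the stretch of the path in which the bonds change, the electronic energy at B3LYP-D3(BJ)/def2-SVP in the gas phase stands at 22.8 kcal/mol above the minimum at the reactant end of the path; C4-C2 is 1.71 Å long (bond order 0.86), C5-C6 is 2.86 Å long (0.01).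

From the point at 100% of that stretch the energy has 15.8 kcal/mol yet to fall to the minimum at the product end of the path. Last comes a 7.0 kcal/mol reaction energy between the minima at the two ends of the path, in electronic energy at B3LYP-D3(BJ)/def2-SVP in the gas phase.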